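Let us begin at the reactant end of the path and simply read the structure, `CO[C:8](=O)[C@:7]1(C)[CH:4]=[CH:3][C:5](C)=[CH:9]1`. Take a pencil and walk around the ring with me: C7, C4, C3, C5, C9 and back to C7, five carbons in all. C7 carries a methyl group and the ester group, joined through its carbonyl carbon C8, so C7 has four bonds to carbon and no hydrogen. C4 and C3 share a double bond, and so do C5 and C9; C5 carries the second methyl group. Now you need the other side as well, so here is the whole step as drawn: `CO[C:8](=O)[C@:7]1(C)[CH:4]=[CH:3][C:5](C)=[CH:9]1>>CO[C:8](=O)[C@H:4]1[C:7](C)=[CH:9][C:5](C)=[CH:3]1`. The step drawn here, read from left to right, is a [1,5]-sigmatropic shift of an acyl group around a cyclopentadiene ring.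

Compare the two sides atom by atom. The ester group moves as a unit from C7 to its ring neighbour C4, with the methoxy end untouched in the drawing: C8-C7 breaks and C8-C4 forms. The ring changes as well. C4-C3 drops to a single bond, C5-C9 drops to a single bond, C3-C5 rises to a double bond and C7-C9 rises to a double bond. On the right-hand side C4 therefore holds both a hydrogen and the ester group, and C7 keeps its methyl group and is now doubly bonded to C9. You can check the rest yourself: C3 and C9 each keep their one hydrogen, and the ring is still made of five carbons.

Keep two questions in mind for the walk: where the transition state lies, and how the two bonds at C8 time their change.

Two conventions for that walk: here the level is B3LYP-D3(BJ)/def2-SVP in the gas phase, energies are told in electronic energy and a barrier is measured from the minimum at the reactant end of the path, save where something else is named, and the bond orders are of Wiberg's kind, in the IAO basis. The path has a single stage.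

Watch C8 and the ring atoms C7 and C4: once 2% of the stretch of the path in which the bonds change lies behind, the electronic energy at B3LYP-D3(BJ)/def2-SVP in the gas phase has come to 9.1 kcal/mol above the minimum at the reactant end of the path; C8-C4 measures 2.21 Å (bond order 0.07), C8-C7 measures 1.57 Å (0.86).

Where does the transition state lie? 49% of the stretch of the path in which the bonds change lies before the transition state. How far have the two bonds got at that point? At the transition state the two forming and breaking bonds stand, on average, at 50% of their change in bond order; under 40% counts as early and over 60% as late, so it is central; the per cent of the stretch measures something else, the place on the way. How high does the saddle point stand? The calculation gives a 28.4 kcal/mol barrier at B3LYP-D3(BJ)/def2-SVP in the gas phase, in electronic energy, above the minimum at the reactant end of the path. Beside it stands a 30.8 kcal/mol barrier at ωB97M-V/def2-TZVP//B3LYP-D3(BJ)/def2-SVP in the gas phase, in electronic energy, above the minimum at the reactant end of the path.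

Do C8-C7 and C8-C4 change one after the other, or together? Along the path C8-C7 and C8-C4 change together. You can see it in the two midpoints: C8-C7 reaches half of its change at 48% of the stretch of the path in which the bonds change, and C8-C4 reaches half of its change at 50% of that stretch.

Then come back to C8 and the ring atoms C4 and C7: once 99% of the stretch of the path in which the bonds change lies behind, the electronic energy at B3LYP-D3(BJ)/def2-SVP in the gas phase has come to 6.3 kcal/mol above the minimum at the reactant end of the path; C8-C4 measures 1.55 Å (bond order 0.89), C8-C7 measures 2.24 Å (0.06).

The point at 99% of that stretch is not the path's end: its energy stands 9.8 kcal/mol above the minimum at the product end of the path. The step as a whole comes out with a -3.5 kcal/mol reaction energy at B3LYP-D3(BJ)/def2-SVP in the gas phase, in electronic energy, between the minima at the two ends of the path.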